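The case is drawn as `[CH:6]#[C:2]c1cncc(OC[C@H]2N(CCC2)C)c1.c1cc(ccc1F)C[N:5]=[N+:7]=[N-:9]>>c1cc(C[n:5]2[n:7][n:9][cH:6][c:2]2-c2cc(OC[C@H]3N(C)CCC3)cnc2)ccc1F`. On the alkyne of the substrate, C2 bears the pyridine ring and C6 bears only hydrogen. The pyridine ring also carries an ether side chain that holds a methylated pyrrolidine ring. In the fluorobenzyl azide, N5 bears the methylene of the fluorobenzyl group, N7 is the central nitrogen, and N9 is the terminal nitrogen with no substituent. The drawing shows a cycloaddition of an azide to a terminal alkyne that gives the 1,5-triazole. Two bonds form: C2-N5 between the two substituted atoms, and C6-N9 between the two terminal atoms.

The forecaster was shown the drawings, the bonds that change, the method and what was asked, and no number. The forecaster reasoned that the azide would have to bend and the alkyne would have to distort from linearity before much bonding was gained. The forecaster expected conjugation of the pyridine ring with the alkyne to lower the barrier slightly. The forecaster judged that the fluorobenzyl group would behave almost like a simple alkyl substituent. The forecaster assumed that the rings of the two partners would begin in contact and would have to give part of that contact up, which would raise the apparent barrier. The forecaster thought that this orientation would bring the benzyl group and the pyridine ring close together at a small extra cost. For the geometry, the forecaster reasoned that repulsion between the groups on C2 and N5 would hold that bond back. The forecaster expected C6-N9 between the unhindered terminal atoms to be the more advanced bond and the shorter of the two. Behind both geometries and energies stands OrbMol v2, which is a neural network potential. The potential stands in for ωB97M-V with def2-TZVPD. Energies and geometries both include a correction from a small network trained on similar steps at the potential's target DFT level.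

How long are the two forming bonds at the saddle point? C2-N5 at the saddle, 2.18 Å, is longer than C6-N9, 2.10 Å. The blind forecast of 2.08 Å for C6-N9 in the transition state came out 0.02 Å too short. The forecast of 2.22 Å for C2-N5 proved 0.04 Å too long.

GFN2-xTB supplied both the charges and the Wiberg bond orders. The optimised structure shows a C6-N9 bond order of 0.30 at the transition state and a C2-N5 bond order of 0.23. Within the two partners, the same structure has a C6-C2 bond order of 2.52, an N5-N7 bond order of 1.48 and an N7-N9 bond order of 2.05. In which direction does charge move between the partners? The substrate has given up electron density at the transition state, and the fluorobenzyl azide has taken up electron density at the saddle point. In the product the new bonds stand as C6-N9 at 1.36 Å at the end of the path and C2-N5 at 1.36 Å at the product end of the path.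

How high is the step, and where does it come out? Energies are gas-phase electronic energy, counted from the two partners' complex. The computation yields a 25.1 kcal/mol barrier. The blind guess of 23.0 kcal/mol for the barrier came out 2.1 kcal/mol too low. The step as a whole carries an energy of reaction of -67.0 kcal/mol, between the path's two minima. Only one starting arrangement and conformer of the partners was followed.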